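How does the barrier of this ring closure respond when a (methoxycarbonyl)methyl group in the alkyne's side chain is replaced by a methoxycarbonyloxy group?

Good question; start with what the drawing shows. One member is `C/[N+:2]([CH2-:5])=[CH:7]\C.COC(=O)CC[C:8]#[CH:4]>>COC(=O)CC[C:8]1=[CH:4][CH2:5][N:2](C)[C@@H:7]1C`, and the other is `C/[N+:2]([CH2-:5])=[CH:7]\C.COC(=O)OC[C:8]#[CH:4]>>COC(=O)OC[C:8]1=[CH:4][CH2:5][N:2](C)[C@H:7]1C`. In both, N2 carries a positive formal charge and a methyl group, C5 beside it carries the negative formal charge, and C7 is double-bonded to N2 and bears a methyl group of its own. In the alkyne, C4 is the end carbon with its hydrogen, and C8 is the inner carbon, which carries a methylene group. C7-C8 and C5-C4 form, so a ring of five atoms closes with N2 in it.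

That methylene group on C8 stands in both members. What it carries differs: the (methoxycarbonyl)methyl group in one, the methoxycarbonyloxy group in the other. The change stands one carbon away from C8, a reacting atom.

From these structures the forecaster reasoned that the ester of the (methoxycarbonyl)methyl member was too remote to alter the alkyne. It reasoned that the oxygen of the methoxycarbonyloxy member would pull electron density through the bonds and make the alkyne a slightly better acceptor. The oxygen atoms of that group were also expected to give a small electrostatic stabilization. The forecaster expected the methoxycarbonyloxy member to have the lower barrier, and it guessed a size for the gap.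

Now to the energies: here the level is ωB97M-V/def2-TZVP//B3LYP-D3(BJ)/def2-SVP in the gas phase, energies are told in electronic energy and a barrier is measured from the separated molecules, save where something else is named. The blind forecast that the methoxycarbonyloxy member would have the lower barrier holds: the barrier in electronic energy above the separated molecules at ωB97M-V/def2-TZVP//B3LYP-D3(BJ)/def2-SVP in the gas phase for the (methoxycarbonyl)methyl member, -2.5 kcal/mol, is higher than that for the methoxycarbonyloxy member, -5.0 kcal/mol. The blind forecast of 1.2 kcal/mol for the gap by which the methoxycarbonyloxy member would lie below the other, both barriers taken in electronic energy above the separated molecules at ωB97M-V/def2-TZVP//B3LYP-D3(BJ)/def2-SVP in the gas phase, came out 1.3 kcal/mol too small, which counts as a hit. In the calculation, the barrier in electronic energy above the separated molecules at ωB97M-V/def2-TZVP//B3LYP-D3(BJ)/def2-SVP in the gas phase of the methoxycarbonyloxy member lies 2.5 kcal/mol below that of the (methoxycarbonyl)methyl member.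

Now look inside each transition state. By bond order is meant the Wiberg bond order in the IAO basis, at B3LYP-D3(BJ)/def2-SVP. The transition state is early in both members. In each member the reacting atoms form a ring of five atoms there.

The change stands on the side of C8. The bond to ask about now is C7-C8. In the computed structures, C7-C8 at the transition state of the (methoxycarbonyl)methyl member, 2.60 Å, is shorter than that bond at the transition state of the methoxycarbonyloxy member, 2.67 Å. For the new bond at the end carbon of the alkyne, C5-C4 at the transition state of the methoxycarbonyloxy member, 2.57 Å, is longer than that bond at the transition state of the (methoxycarbonyl)methyl member, 2.53 Å.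

Each member also has its own balance between these two bonds. C5-C4 and C7-C8 are about equally far along at the transition state of the (methoxycarbonyl)methyl member, and at the transition state of the methoxycarbonyloxy member, C5-C4 and C7-C8 are about equally far along. The two members are about the same in the share of its change in bond order that C7-C8 has made and the share of its change in bond order that C5-C4 has made, all at the transition state.

Where does the step end? Each member ends at its ring product, `COC(=O)CC[C:8]1=[CH:4][CH2:5][N:2](C)[C@@H:7]1C` and `COC(=O)OC[C:8]1=[CH:4][CH2:5][N:2](C)[C@H:7]1C`, with a double bond between C8 and C4. The reaction energy in electronic energy between the separate, relaxed molecules of the two sides at ωB97M-V/def2-TZVP//B3LYP-D3(BJ)/def2-SVP in the gas phase for the methoxycarbonyloxy member, -94.6 kcal/mol, is lower than that for the (methoxycarbonyl)methyl member, -91.8 kcal/mol.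

One more comparison of the barriers stands beside these. The barrier in electronic energy above the separated molecules at B3LYP-D3(BJ)/def2-SVP in the gas phase for the (methoxycarbonyl)methyl member, -5.6 kcal/mol, is higher than that for the methoxycarbonyloxy member, -8.0 kcal/mol.

Does the barrier go along with the C7-C8 distance at the transition state?

In this pair the lower barrier in electronic energy above the separated molecules at ωB97M-V/def2-TZVP//B3LYP-D3(BJ)/def2-SVP in the gas phase goes with the longer C7-C8 distance at the transition state.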